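Good, let us start with the drawing, because a good deal can be read straight off it. Here is the whole step: `C[N:8](C)[C:2]CC(F)(F)F.CC[SiH3:9]>>CC[SiH2:9][C@@H:2](CC(F)(F)F)[N:8](C)C`. Stay on the left side for a moment. C2 is the carbon to watch, and as drawn it has two bonds and bears no hydrogen. One of those bonds goes to N8, which carries two methyl groups, so you have a dimethylamino group sitting directly on the reacting carbon. The other bond goes to a methylene, and the next carbon along is that of a trifluoromethyl group. Now look at the second partner. Si9 carries an ethyl group and three hydrogens, and we will call one of those hydrogens H9. Next, cross to the right side of the arrow. C2 now has four different groups around it: the dimethylamino group, the methylene with its trifluoromethyl group, Si9 and the former H9. Si9 keeps its ethyl group and its two unnamed hydrogens. You can therefore name the changes yourself: C2-Si9 forms, C2-H9 forms, and Si9-H9 breaks. Two bonds form and one breaks, and both new bonds meet at C2.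

The step drawn here, read from left to right, is an insertion of a singlet carbene into the Si-H bond of a hydrosilane.

You need two conventions from here on. Unless something else is named, barriers are counted from the complex of the two partners and given in electronic energy, in the gas phase, at B3LYP-D3(BJ)/def2-SVP. By bond order is meant the Wiberg bond order in the IAO basis.

Keep your eye on C2, Si9 and H9, the three atoms that share the changing bonds. 50% into the stretch of the path in which the bonds change, the electronic energy at B3LYP-D3(BJ)/def2-SVP in the gas phase stands at 3.8 kcal/mol above the complex of the two partners; C2-Si9 is 2.24 Å long (bond order 0.41), C2-H9 is 2.12 Å long (0.11), Si9-H9 is 1.54 Å long (0.79).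

Where does the transition state lie? The transition state comes at 77% of the stretch of the path in which the bonds change. Is that early or late? Early or late is judged here by the bond orders: on average the three forming and breaking bonds have come 43% of their way at the transition state (early under 40%, late over 60%), which makes it central; the place on the way, in per cent of the stretch, is a second measure. How high does it stand? The calculation gives a barrier of 5.2 kcal/mol in electronic energy above the complex of the two partners at B3LYP-D3(BJ)/def2-SVP in the gas phase. Beside it stands a barrier of 6.2 kcal/mol in electronic energy above the complex of the two partners at ωB97M-V/def2-TZVP//B3LYP-D3(BJ)/def2-SVP in the gas phase.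

How does C2-Si9 stand against the other two bonds at the transition state? At the transition state, C2-Si9 is further along than C2-H9, and at the transition state, Si9-H9 is less advanced than C2-Si9. And over the path as a whole, do the three bonds change together or one after the other? Along the path C2-H9 lags behind C2-Si9, and along the path Si9-H9 lags behind C2-Si9. Along the path Si9-H9 and C2-H9 change together. Where does each bond reach its halfway mark? C2-Si9 is half changed at 63% of the stretch of the path in which the bonds change, C2-H9 is half changed at 86% of that stretch, and Si9-H9 is half changed at 82% of that stretch. The path runs in two stages through a single transition state, with no minimum between them.

Now turn to H9 on its way from Si9 to C2, and check all three bonds once more. 99% into the stretch of the path in which the bonds change, the electronic energy at B3LYP-D3(BJ)/def2-SVP in the gas phase stands at 15.8 kcal/mol below the complex of the two partners; C2-Si9 is 1.93 Å long (bond order 0.85), C2-H9 is 1.17 Å long (0.85), Si9-H9 is 2.05 Å long (0.06). The path goes on beyond the point at 99% of that stretch: the energy there is still 33.6 kcal/mol above the minimum at the product end of the path. The calculation finds a reaction energy that comes to -49.4 kcal/mol in electronic energy between the minima at the two ends of the path at B3LYP-D3(BJ)/def2-SVP in the gas phase.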